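`FC(F)(F)[C:8]1=[C:6](c2ccccc2)[C@@H:5]2CC[C@H:9]1[C:2]2=[O:3]`

Look at the drawing with me: a trifluoromethyl group sits on C8 and a phenyl ring on C6, and those two carbons share a double bond in the reactant: `FC(F)(F)[C:8]1=[C:6](c2ccccc2)[C@@H:5]2CC[C@H:9]1[C:2]2=[O:3]>>[O+:3]#[C-:2].FC(F)(F)[C:8]1=[CH:9]CC[CH:5]=[C:6]1c1ccccc1`.

The step drawn here, read from left to right, is a cheletropic loss of carbon monoxide from a cyclic ketone to a diene.

What is the molecule on the left? It is a bicyclic ketone, and its carbonyl carbon C2 forms a one-atom bridge between C5 and C9. Two further bridges span the same pair of carbons: one of two methylene groups, and one made up of C6 and C8, which bear the two substituents.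

What stands on the right? You have two molecules there: carbon monoxide, made up of C2 and O3, and a six-membered carbocycle with two double bonds.

Which bonds are gone? C5-C2 and C9-C2 break, two bonds in all, and these are the only links that tie C2 to the ring carbons.

Which bonds are new? No two atoms that were apart on the left are joined on the right; what is new is the order of bonds already drawn. C5-C6 rises to a double bond. C8-C9 rises to a double bond as well. C6-C8 drops to a single bond, and it joins the two double bonds of the diene, each of which now carries one substituent. C2-O3 rises to a triple bond, drawn with a formal negative charge on C2 and a formal positive charge on O3.

Energies, geometries and harmonic frequencies alike come from B3LYP-D3(BJ)/def2-SVP, gas phase; for both reaction energies the reactant side's energy is taken off the product side's: a difference between the separate, relaxed molecules of the two sides; in this class one molecule becomes two; 298.15 K, every species an ideal gas at 1 atm.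

For this step the calculation gives a reaction energy of 12.9 kcal/mol in electronic energy and of -2.2 kcal/mol in free energy: its correction is -15.1 kcal/mol.

-12.4 kcal/mol is the entropy term by itself: splitting one molecule into two trades vibration for translation and rotation; beside the entropy term stands -2.7 kcal/mol of zero-point energy and thermal enthalpy.

Over 8,144 computed steps of every class in which one molecule becomes two (up to 24 non-hydrogen atoms), -15.1 kcal/mol is the median correction, and from -17.1 kcal/mol to -13.3 kcal/mol lie four in five; a step of an unknown class can go by this: take 15.1 kcal/mol off its electronic reaction energy, give or take 2.0 kcal/mol. The margin is too narrow for some kinds of splitting, though, which take off about 18 kcal/mol.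

Among 454 counted steps of this class the median correction is -14.8 kcal/mol; -15.3 kcal/mol to -14.1 kcal/mol holds four in five; this step lies inside that range.

On a further step of the class the estimate of the reaction energy in free energy is its electronic reaction energy less 14.8 kcal/mol, give or take 0.7 kcal/mol (how far that range reaches from its median); a margin here is on the correction alone, not on the reaction energy's own accuracy.

On this step the rule by the count of molecules gives -2.2 kcal/mol, which is the computed value to the tenth.

By the class's median, 12.9 kcal/mol less 14.8 kcal/mol, the estimate for this step is -1.9 kcal/mol: a gap of 0.3 kcal/mol to the computed -2.2 kcal/mol, inside the class's margin of 0.7 kcal/mol; the nearer estimate is the coarser one.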